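Two bonds have to be made in `CC[CH:4]=[N+:7]=[N-:3].c1ccc([C:6]#[CH:1])nc1>>CC[C@H:4]1[N:7]=[N:3][C:6](c2ccccn2)=[CH:1]1`: C4-C1 and N3-C6. No bond is drawn as breaking outright. C4-N7 drops to a single bond, and C1-C6, drawn triple on the left, is drawn double on the right.

What do these changes build? C4 carries the ethyl group, C6 carries the pyridine ring, and the new bonds tie the two molecules into a ring of five atoms: C4, N7, N3, C6 and C1. The step drawn here, read from left to right, is a 1,3-dipolar cycloaddition of a diazo compound to an alkyne.

Where does the saddle point of this step come from? Its geometry and those of the minima on both sides were optimised at B3LYP-D3(BJ)/def2-SVP in gas phase, and at that saddle point the reacting atoms form a ring of five atoms. M06-2X/6-31G(d) and ωB97X-D/6-311+G(d,p) enter as single points on those same geometries.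

How high is the barrier at the geometry's own level, and what does each single point do to it? What follows is electronic energy at B3LYP-D3(BJ)/def2-SVP in the gas phase, with each barrier counted from the separated molecules, wherever nothing else is named.

Take the single points in turn, with the shift for each ahead of any barrier. Set against B3LYP-D3(BJ)/def2-SVP, M06-2X/6-31G(d)//B3LYP-D3(BJ)/def2-SVP raises the barrier, counted from the separated molecules, by 2.3 kcal/mol; both barriers are in electronic energy in the gas phase. The second single point comes next. Set against B3LYP-D3(BJ)/def2-SVP, ωB97X-D/6-311+G(d,p)//B3LYP-D3(BJ)/def2-SVP raises the barrier, counted from the separated molecules, by 4.2 kcal/mol; both barriers are in electronic energy in the gas phase.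

And the barriers themselves? Keeping the structures of the saddle point and of the minima on both sides as B3LYP-D3(BJ)/def2-SVP gave them, the barrier in electronic energy above the separated molecules in the gas phase is 7.7 kcal/mol at B3LYP-D3(BJ)/def2-SVP, 10.0 kcal/mol at M06-2X/6-31G(d) and 11.9 kcal/mol at ωB97X-D/6-311+G(d,p).

What remains is the energy of the whole step, from one side of the reaction to the other. For the geometry's own level the calculation finds a -61.7 kcal/mol reaction energy between the separate, relaxed molecules of the two sides, in electronic energy at B3LYP-D3(BJ)/def2-SVP in the gas phase. The first single point brings a -66.9 kcal/mol reaction energy between the separate, relaxed molecules of the two sides, in electronic energy at M06-2X/6-31G(d)//B3LYP-D3(BJ)/def2-SVP in the gas phase. The second brings a -63.8 kcal/mol reaction energy between the separate, relaxed molecules of the two sides, in electronic energy at ωB97X-D/6-311+G(d,p)//B3LYP-D3(BJ)/def2-SVP in the gas phase.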